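A: Take the step with nothing but the drawing in hand: `COC(=O)[C:8](=[CH2:2])[CH2:6][S:4][C:1]#[N:7]>>COC(=O)[C:8]([CH2:2][N:7]=[C:1]=[S:4])=[CH2:6]`. The forecaster thought at once of electrons moving around a closed loop with no formal separation of charge.

B: Before we follow that thought, what can anyone read off the drawing?

A: S4 is bonded to C6 and to C1, and C1 carries the cyano nitrogen N7. C8 bears the ester group and is joined to C6 and, by a double bond, to C2. In the product, N7 is attached to C2. N7-C2 forms and S4-C6 breaks. C8-C2 drops to a single bond, and C6-C8 rises to a double bond. C1-S4 rises to a double bond as well, and N7-C1 drops from a triple to a double bond. At the transition state the reacting atoms form a ring of six atoms: N7, C1, S4, C6, C8 and C2.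

B: How is the step classed?

A: As drawn, from left to right, this step is a [3,3]-sigmatropic rearrangement of an allylic cyanate or thiocyanate to an isocyanate or isothiocyanate.

B: What did the forecaster make of the barrier?

A: It reasoned that the breaking bond would be a weak carbon-sulfur bond. It expected the forming bond at nitrogen to be strong. The forecaster concluded that the barrier should lie below those of comparable shifts among carbon atoms alone.

B: And the shape of the transition state?

A: The forecaster pictured both partial bonds as long at that point. It expected the breaking bond to be stretched only moderately for a bond of its size. The forecaster judged that such long bonds would give a roughly symmetric geometry. The forecaster concluded that the transition state would be central.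

B: Now the calculation. How high is the climb?

A: Energies are given in enthalpy at B3LYP-D3(BJ)/def2-SVP in the gas phase, unless something else is named, and a barrier is counted from the minimum at the reactant end of the path. The calculation arrives at an 18.0 kcal/mol barrier in enthalpy above the minimum at the reactant end of the path at B3LYP-D3(BJ)/def2-SVP in the gas phase. The blind forecast of 27.0 kcal/mol for the barrier in enthalpy above the minimum at the reactant end of the path at B3LYP-D3(BJ)/def2-SVP in the gas phase came out 9.0 kcal/mol too high.

B: What separates the two ends of the path?

A: The step carries a -10.6 kcal/mol reaction energy in enthalpy between the minima at the two ends of the path at B3LYP-D3(BJ)/def2-SVP in the gas phase.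

B: What marks the saddle point itself?

A: The optimised structure has a single imaginary frequency of 297i cm-1. N7-C2 makes up 70% of the stretching of the two forming and breaking bonds in the imaginary mode, and S4-C6 makes up 30% of the stretching of the two forming and breaking bonds in the imaginary mode.

B: Take the breaking bond. How far has it stretched?

A: The path opens with S4-C6 measuring 1.86 Å at the reactant end of the path and arrives at S4-C6 measuring 2.52 Å at the transition state. The forecast of 2.40 Å for S4-C6 came out 0.12 Å too short, which counts as a hit.

B: And the forming bond at nitrogen?

A: Its final form is N7-C2 measuring 1.44 Å at the product end of the path, and the path passes through N7-C2 measuring 2.09 Å at the transition state. The forecast of 2.22 Å for N7-C2 came out 0.13 Å too long, which counts as a hit.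

B: What happens to the charges on the atoms around the ring?

A: Bond orders are Wiberg bond orders in the IAO basis and charges are IAO charges. The computed structures give S4 with a charge of 0.25 e at the reactant end of the path and then S4 with a charge of 0.03 e at the transition state. The carbon it parts from goes with C6 with a charge of -0.30 e at the reactant end of the path and then C6 with a charge of -0.20 e at the transition state. At the other terminus stand N7 with a charge of -0.23 e at the reactant end of the path and then N7 with a charge of -0.28 e at the transition state. Its partner has C2 with a charge of -0.23 e at the reactant end of the path and then C2 with a charge of -0.13 e at the transition state.

B: What do the bond orders say about the ring at the saddle point?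

A: The two bonds that form and break appear as N7-C2 with a bond order of 0.34 and S4-C6 with a bond order of 0.38. The thiocyanate part of the ring has C1-S4 with a bond order of 1.51 and N7-C1 with a bond order of 2.40. The carbon frame has C6-C8 with a bond order of 1.45 and C8-C2 with a bond order of 1.39.

B: Where on the path does that place the transition state?

A: N7-C2 has covered 34% of the way to its product bond order, and S4-C6 has covered 60% of the way to its product bond order. At the transition state, N7-C2 is less advanced than S4-C6. The two forming and breaking bonds have made 47% of their change in bond order on average at the transition state. Along the path the bonds change in one stage. The blind forecast that the transition state would be central holds: this is a central transition state. On the same geometries the more reliable ωB97M-V/def2-TZVP puts this step's barrier 7.9 kcal/mol higher than B3LYP-D3(BJ)/def2-SVP does. For steps of this kind ωB97M-V/def2-TZVP puts the reaction energy about 6 kcal/mol higher than B3LYP-D3(BJ)/def2-SVP does, which would make it about -5 kcal/mol in enthalpy for this step.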